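In `c1(c([c:7](c(c2occc12)Br)[O-:6])C(=O)/C=C/c1ccc(Cl)cc1)OC.[CH3:1][Cl:9]>>Brc1[c:7](c(C(=O)/C=C/c2ccc(Cl)cc2)c(c2c1occ2)OC)[O:6][CH3:1].[Cl-:9]`, O6 carries a negative formal charge and sits on C7 of a benzene ring fused to a furan. One ring carbon next to C7 bears a bromine atom. The other bears a carbonyl group, itself joined to a carbon-carbon double bond that carries a chlorophenyl ring. A methoxy group stands elsewhere on the ring. In the chloromethane, C1 carries three hydrogens and Cl9.

Which bonds have to change? O6-C1 forms and C1-Cl9 breaks. In the product, O6 is uncharged and carries C1 as a methyl group, and chloride stands alone as an anion. What happens here is a displacement of halide from an alkyl halide by an aryloxide.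

How long are these two bonds at the transition state, set beside the structures on either side of it? The computation returns C1-Cl9 measuring 1.80 Å at the path's reactant end. Next comes O6-C1 at 1.90 Å and C1-Cl9 at 2.35 Å at the transition state. Against these stands O6-C1 measuring 1.44 Å at the end of the path.

Do O6, C1 and Cl9 lie in a line at the saddle point? The computed structure shows O6-C1-Cl9 at 174° in the transition structure.

What bond orders go with those lengths? For what follows, GFN2-xTB gave the Wiberg bond orders and the charges. The saddle point shows O6-C1 with a bond order of 0.44 at the saddle and C1-Cl9 with a bond order of 0.41. The oxygen's bond to the ring belongs in the same picture, with C7-O6 with a bond order of 1.28.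

Which partner gives electrons to the other? In the computed charges, the substrate has given up charge at the transition state, and the chloromethane has taken up charge at the saddle point.

How high is the barrier to this transition state? One convention comes first: gas-phase electronic energy is meant, counted from the partners' complex, except where stated. Both energies and geometries rest on a neural network potential named OrbMol v2. The computation gives a 19.7 kcal/mol barrier. The barrier comes from a single starting conformer. The potential was trained to match ωB97M-V/def2-TZVPD.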